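`C[Si-:5](C)[S@@H+:3]CCc1cccc(F)c1>>C[SiH:5](C)[S:3]CCc1cccc(F)c1`

`C[Si-:5](C)[S@@H+:3]CCc1cc(F)cc(F)c1>>C[SiH:5](C)[S:3]CCc1cc(F)cc(F)c1`

The two reactions shown share their class: either one, taken from left to right as drawn, is a shift of a hydrogen from sulfur to silicon in the Lewis adduct of a silylene with a single thiol molecule, the second half of the insertion into the S-H bond, computed in the gas phase.

The single change between the two structures is a fluorine atom on a ring carbon, where the 3,5-difluorophenyl member has fluorine and the 3-fluorophenyl member has hydrogen. The remainder of this account is common to both reactions. On the left-hand side, Si5 carries two methyl groups and a formal negative charge, and it is bonded to S3. S3 carries a formal positive charge, the hydrogen atom H3 and a two-carbon chain that ends in the fluorinated phenyl ring. The right-hand side is a neutral molecule, in which the formal charges on Si5 and S3 are gone. It has one new bond, Si5-H3, and the S3-H3 bond is lost. The changed position lies further off from the atoms whose bonds change, on the left-hand side and on the right-hand side alike. S3 is joined to a methylene carbon, that carbon to a second methylene carbon, and that one to the phenyl ring. The ring carbon with the changed position is two ring bonds from the ring carbon that bears the chain.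

A reaction energy is, for both members, the difference between the reactant and the product, each at its lowest located minimum, left-hand side subtracted from right-hand side; the same structures, those optimised at B3LYP-D3(BJ)/def2-SVP, are used at both levels; which member has the lower, that is the more negative, reaction energy is said only for differences above 1.0 kcal/mol; the reaction energies compared are electronic ones, for the gas phase. At B3LYP/def2-SVP the reaction energy of the 3-fluorophenyl member is -54.9 kcal/mol and that of the 3,5-difluorophenyl member -52.1 kcal/mol: the 3-fluorophenyl member is lower in reaction energy by 2.8 kcal/mol. At B3LYP-D3(BJ)/def2-SVP, -54.1 kcal/mol is computed as the reaction energy of the 3-fluorophenyl member, -54.7 kcal/mol as that of the 3,5-difluorophenyl member; neither is named as the lower, since 0.6 kcal/mol is too close to call. Run the 3,5-difluorophenyl member's reaction forwards and the 3-fluorophenyl member's backwards, on paper: the energy of that exchange is the 3,5-difluorophenyl member's reaction energy less the 3-fluorophenyl member's. The shifts from B3LYP/def2-SVP to B3LYP-D3(BJ)/def2-SVP are +0.8 kcal/mol (the 3-fluorophenyl member) and -2.6 kcal/mol (the 3,5-difluorophenyl member): the difference goes from +2.8 kcal/mol to -0.6 kcal/mol, a change of 3.4 kcal/mol. For this class the count runs over 123 pairs, which draw on 117 reactions: a reaction energy shifts by 0.8 kcal/mol in the median, a difference by 1.1 kcal/mol (sizes only); eight in ten differences change by 2.2 kcal/mol at most; ranking is possible at B3LYP/def2-SVP for 53 pairs: at B3LYP-D3(BJ)/def2-SVP the ranking comes out the same in 26, opposite in 5, too close to call in 22; the pairs counted for the class include this pair. For one more pair from the class, take the difference as it stands at B3LYP/def2-SVP and use that value at B3LYP-D3(BJ)/def2-SVP: eight pairs out of ten stay within 2.2 kcal/mol; of the 53 ranked pairs the ranking survives in 26; for a single reaction energy the median shift, 0.8 kcal/mol, is not above the 1.1 kcal/mol by which a difference changes; the accuracy of either level is not what these counts test. Carried over unchanged, this pair's difference would be off by 3.4 kcal/mol, outside the 2.2 kcal/mol allowed; the 3-fluorophenyl member lies lower at B3LYP/def2-SVP, while at B3LYP-D3(BJ)/def2-SVP no lower member can be named.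

How often such an estimate holds was counted on some computed cases of the class; for further cases it may hold less often.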